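Look at `CO[B:3](OC)[C@H:5]1[CH:4]=[CH:7][CH:1]=[C:2]1C(F)F>>CO[B:3](OC)[C@@:2]1(C(F)F)[CH:5]=[CH:4][CH:7]=[CH:1]1`: B3-C5 has to break and B3-C2 has to form. As a synthetic chemist, I read the drawing like this. The boron, with its two methoxy groups, starts on C5, the ring carbon that carries a hydrogen, and ends on C2, the neighbouring ring carbon that carries the difluoromethyl group. The ring has five carbons on both sides of the arrow. In the same step C5-C4 rises to a double bond, C1-C7 rises to a double bond, C2-C1 drops to a single bond and C7-C4 drops to a single bond.

As drawn, from left to right, this step is a [1,5]-sigmatropic shift of a boryl group around a cyclopentadiene ring.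

Before I put this step on a scheme, I have three plain questions. How high is the barrier for taking the boron from C5 over to C2? What is the energy difference between the two ends? And how much do those numbers change when somebody picks another level of theory?

The saddle point and the minima on both sides were optimised at B3LYP-D3(BJ)/def2-SVP in gas phase, and every other level here is a single point on those geometries. Barriers are counted from the reactant at its lowest located minimum; unless something else is named they are given in electronic energy, in the gas phase, at B3LYP-D3(BJ)/def2-SVP. For the boron shift, the calculation finds a barrier of 20.5 kcal/mol at B3LYP-D3(BJ)/def2-SVP in the gas phase, in electronic energy, above the reactant at its lowest located minimum. Between the two ends of the step lies a 4.3 kcal/mol reaction energy at B3LYP-D3(BJ)/def2-SVP in the gas phase, in electronic energy, between the reactant and the product, each at its lowest located minimum.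

The first single point keeps the basis set of the optimisation and leaves out the dispersion term. What is the barrier there? The answer is a barrier of 20.5 kcal/mol at B3LYP/def2-SVP//B3LYP-D3(BJ)/def2-SVP in the gas phase, in electronic energy, above the reactant at its lowest located minimum. The two ends are separated by a 4.9 kcal/mol reaction energy at B3LYP/def2-SVP//B3LYP-D3(BJ)/def2-SVP in the gas phase, in electronic energy, between the reactant and the product, each at its lowest located minimum. Set against B3LYP-D3(BJ)/def2-SVP, B3LYP/def2-SVP//B3LYP-D3(BJ)/def2-SVP moves the barrier, counted from the reactant at its lowest located minimum, by 0.0 kcal/mol, which counts as about the same, both in electronic energy in the gas phase.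

Now the basis set changes, with the dispersion term still left out. This calculation arrives at a barrier of 21.4 kcal/mol at B3LYP/6-31G(d)//B3LYP-D3(BJ)/def2-SVP in the gas phase, in electronic energy, above the reactant at its lowest located minimum. For the ends of the step it has a 5.4 kcal/mol reaction energy at B3LYP/6-31G(d)//B3LYP-D3(BJ)/def2-SVP in the gas phase, in electronic energy, between the reactant and the product, each at its lowest located minimum. Set against B3LYP-D3(BJ)/def2-SVP, B3LYP/6-31G(d)//B3LYP-D3(BJ)/def2-SVP moves the barrier, counted from the reactant at its lowest located minimum, by 0.9 kcal/mol, which counts as about the same, both in electronic energy in the gas phase.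

The dispersion term comes back on that same basis set. Here the step has a barrier of 21.3 kcal/mol at B3LYP-D3(BJ)/6-31G(d)//B3LYP-D3(BJ)/def2-SVP in the gas phase, in electronic energy, above the reactant at its lowest located minimum. Its two ends stand apart by a 4.7 kcal/mol reaction energy at B3LYP-D3(BJ)/6-31G(d)//B3LYP-D3(BJ)/def2-SVP in the gas phase, in electronic energy, between the reactant and the product, each at its lowest located minimum. Set against B3LYP-D3(BJ)/def2-SVP, B3LYP-D3(BJ)/6-31G(d)//B3LYP-D3(BJ)/def2-SVP moves the barrier, counted from the reactant at its lowest located minimum, by 0.8 kcal/mol, which counts as about the same, both in electronic energy in the gas phase.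

The last two single points change both the functional and the basis set. The first of them yields a barrier of 19.4 kcal/mol at M06-2X/def2-TZVP//B3LYP-D3(BJ)/def2-SVP in the gas phase, in electronic energy, above the reactant at its lowest located minimum. Alongside that barrier stands a 3.1 kcal/mol reaction energy at M06-2X/def2-TZVP//B3LYP-D3(BJ)/def2-SVP in the gas phase, in electronic energy, between the reactant and the product, each at its lowest located minimum. Set against B3LYP-D3(BJ)/def2-SVP, M06-2X/def2-TZVP//B3LYP-D3(BJ)/def2-SVP lowers the barrier, counted from the reactant at its lowest located minimum, by 1.1 kcal/mol, both in electronic energy in the gas phase.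

The other one yields a barrier of 20.6 kcal/mol at ωB97M-V/def2-TZVP//B3LYP-D3(BJ)/def2-SVP in the gas phase, in electronic energy, above the reactant at its lowest located minimum. Alongside that barrier stands a 3.1 kcal/mol reaction energy at ωB97M-V/def2-TZVP//B3LYP-D3(BJ)/def2-SVP in the gas phase, in electronic energy, between the reactant and the product, each at its lowest located minimum. Set against B3LYP-D3(BJ)/def2-SVP, ωB97M-V/def2-TZVP//B3LYP-D3(BJ)/def2-SVP moves the barrier, counted from the reactant at its lowest located minimum, by 0.1 kcal/mol, which counts as about the same, both in electronic energy in the gas phase.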